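Start with what the drawings allow. The diene `Cl/[CH:7]=[CH:6]/[CH:3]=[CH2:4]` carries a chlorine on C7, and its other terminus, C4, is a plain methylene end. The alkene `CC(=O)/[CH:1]=[CH:9]/C(F)(F)F` carries an acetyl group on C1 and a trifluoromethyl group on C9.

What has to be settled is how these four atoms can pair. Each end of the diene must find one alkene carbon, and the drawn structures leave two ways open. In `Cl/[CH:7]=[CH:6]/[CH:3]=[CH2:4].CC(=O)/[CH:1]=[CH:9]/C(F)(F)F>>CC(=O)[C@H:1]1[CH2:4][CH:3]=[CH:6][C@H:7](Cl)[C@@H:9]1C(F)(F)F` the new bonds are C4-C1 and C7-C9, the pairing named meta. In `Cl/[CH:7]=[CH:6]/[CH:3]=[CH2:4].CC(=O)/[CH:1]=[CH:9]/C(F)(F)F>>CC(=O)[C@@H:1]1[C@@H:7](Cl)[CH:6]=[CH:3][CH2:4][C@H:9]1C(F)(F)F` the new bonds are C4-C9 and C7-C1, the pairing named ortho. In both pairings the reacting atoms form a ring of six atoms at the transition state. In both, C3-C6 rises to a double bond, while C4-C3, C6-C7 and C1-C9 each drop to a single bond. Each pairing also comes in two shapes, exo and endo, with a product of its own: `CC(=O)[C@H]1CC=C[C@H](Cl)[C@@H]1C(F)(F)F` for exo meta, `CC(=O)[C@H]1CC=C[C@@H](Cl)[C@@H]1C(F)(F)F` for endo meta, `CC(=O)[C@H]1[C@H](C(F)(F)F)CC=C[C@@H]1Cl` for exo ortho and `CC(=O)[C@@H]1[C@H](Cl)C=CC[C@H]1C(F)(F)F` for endo ortho. That makes four rival paths from the same two molecules.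

How would one rank them from the structures alone? The forecaster reasoned that the diene would donate into the alkene through the chlorine lone pair. It reasoned that the acetyl group would make C9 the most electrophilic centre and that C4 would be the most nucleophilic. The forecaster judged that pairing C4 with C9 and C7 with C1 would be the matched arrangement. The meta pairing would set the chlorinated terminus C7 against C9 and should mismatch the orbital coefficients. Within each pairing the forecaster expected endo below exo, because the carbonyl should interact with the developing ring and the exo arrangement would bury the trifluoromethyl group against the diene. The forecaster expected that the barriers would rise from endo ortho through exo ortho and endo meta to exo meta.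

What follows is electronic energy at ωB97M-V/def2-TZVP on geometries from B3LYP-D3(BJ)/def2-SVP in the gas phase wherever nothing else is named, with each barrier counted from the separated molecules. On the ranking of the four, the blind forecast that the barriers would rise in the order the endo ortho path, the exo ortho path, the endo meta path and the exo meta path holds as far as the calculation tells them apart: in rising order of the barrier in electronic energy above the separated molecules at ωB97M-V/def2-TZVP//B3LYP-D3(BJ)/def2-SVP in the gas phase: the endo ortho path, 12.9 kcal/mol, and the exo ortho path, 13.2 kcal/mol, about the same; the endo meta path, 15.9 kcal/mol, and the exo meta path, 15.9 kcal/mol, about the same.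

How far apart do the two ortho paths stand? The barrier in electronic energy above the separated molecules at ωB97M-V/def2-TZVP//B3LYP-D3(BJ)/def2-SVP in the gas phase of the endo ortho path and that of the exo ortho path lie 0.3 kcal/mol apart, which counts as about the same, and the endo ortho path and the exo ortho path lie too close to name a winner. Across the two pairings, the barrier in electronic energy above the separated molecules at ωB97M-V/def2-TZVP//B3LYP-D3(BJ)/def2-SVP in the gas phase of the endo ortho path lies 3.0 kcal/mol below that of the exo meta path. Between the two endo paths, the barrier in electronic energy above the separated molecules at ωB97M-V/def2-TZVP//B3LYP-D3(BJ)/def2-SVP in the gas phase of the endo meta path lies 3.0 kcal/mol above that of the endo ortho path. The four barriers span a range of 3.0 kcal/mol between the lowest and the highest value of the barrier in electronic energy above the separated molecules at ωB97M-V/def2-TZVP//B3LYP-D3(BJ)/def2-SVP in the gas phase in the series.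

A barrier leaves open where each product lies relative to the starting molecules. In rising order of the reaction energy in electronic energy between the separate, relaxed molecules of the two sides at ωB97M-V/def2-TZVP//B3LYP-D3(BJ)/def2-SVP in the gas phase: the exo ortho path, -50.7 kcal/mol; the exo meta path, -47.4 kcal/mol, and the endo ortho path, -46.9 kcal/mol, and the endo meta path, -46.7 kcal/mol, about the same.

What do the transition states themselves look like? To compare them, charges are IAO charges and bond orders are Wiberg bond orders in the IAO basis, at B3LYP-D3(BJ)/def2-SVP. The transition state is early in all four paths. For the meta pairing, on average the two forming bonds stand at 35% of their change in bond order at the transition state of the exo meta path, and on average the two forming bonds stand at 34% of their change in bond order at the transition state of the endo meta path. For the ortho pairing, on average the two forming bonds stand at 34% of their change in bond order at the transition state of the exo ortho path, and on average the two forming bonds stand at 34% of their change in bond order at the transition state of the endo ortho path.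

Do the two forming bonds keep pace with each other? In rising order of the synchronicity at the transition state: the endo ortho path, 0.68, and the exo ortho path, 0.71, about the same; the exo meta path, 0.89, and the endo meta path, 0.93, about the same. On the ortho paths, which of the two has come further? C4-C9 is further along than C7-C1 at the transition state of the exo ortho path, and at the transition state of the endo ortho path, C4-C9 is further along than C7-C1.

The charges at the two diene ends come next. One finds C4 with a charge of -0.24 e at the transition state of the exo ortho path beside C7 with a charge of -0.13 e. The next structure has C4 with a charge of -0.25 e at the transition state of the endo ortho path beside C7 with a charge of -0.13 e. On the meta side there is C4 with a charge of -0.25 e at the transition state of the exo meta path beside C7 with a charge of -0.11 e. The last of the four has C4 with a charge of -0.25 e at the transition state of the endo meta path beside C7 with a charge of -0.13 e.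

How far do the barriers hang on the method? For the ortho pairing there is a barrier of 4.6 kcal/mol in electronic energy above the separated molecules at B3LYP-D3(BJ)/def2-SVP in the gas phase on the endo ortho path. Beside it stands a barrier of 4.7 kcal/mol in electronic energy above the separated molecules at B3LYP-D3(BJ)/def2-SVP in the gas phase on the exo ortho path. The meta pairing has a barrier of 8.4 kcal/mol in electronic energy above the separated molecules at B3LYP-D3(BJ)/def2-SVP in the gas phase on the endo meta path. Its exo partner comes to a barrier of 8.6 kcal/mol in electronic energy above the separated molecules at B3LYP-D3(BJ)/def2-SVP in the gas phase on the exo meta path.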